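`C[C:2]1=[CH:5]C[CH:9]=[CH:3]1.N#C/[CH:8]=[CH:1]/Cl`

Two bonds have to be made: C5-C8 forms and C9-C1 forms. I start from there and read the rest off the drawings.

The diene is `C[C:2]1=[CH:5]C[CH:9]=[CH:3]1`, a five-membered ring with a methyl group on C2. Its partner is `N#C/[CH:8]=[CH:1]/Cl`, with the cyano group on C8 and the chlorine on C1. The product is `C[C:2]1=[CH:3][C@@H:9]2C[C@H:5]1[C@@H:8](C#N)[C@@H:1]2Cl`.

Now the bookkeeping inside the two molecules. C5-C2 drops to a single bond. C3-C9 drops to a single bond. C2-C3 rises to a double bond. C8-C1 drops to a single bond. No bond is marked as breaking outright. At the saddle point the reacting atoms form a ring of six atoms, and the approach is exo.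

The geometries come from B3LYP-D3(BJ)/def2-SVP in the gas phase: the saddle point and the minima on both sides. All further levels are single points on those geometries.

What do I want to know? How high is the barrier at the geometry's own level? What does each of the other levels do to that number? What does the dispersion term contribute?

I fix the convention before any energy: energies are given in electronic energy at B3LYP-D3(BJ)/def2-SVP in the gas phase, unless something else is named, and a barrier is counted from the separated molecules.

I begin with the dispersion term. In the calculation, at B3LYP-D3(BJ)/def2-SVP, in electronic energy, the D3(BJ) dispersion term lowers the barrier, counted from the separated molecules, by 10.7 kcal/mol.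

Then I go on to the next level by name. Here, set against B3LYP-D3(BJ)/def2-SVP, PBE0-D3(BJ)/def2-TZVP//B3LYP-D3(BJ)/def2-SVP moves the barrier, counted from the separated molecules, by 0.5 kcal/mol, which counts as about the same, both in electronic energy in the gas phase.

One level remains. For that one, set against B3LYP-D3(BJ)/def2-SVP, ωB97X-D/6-311+G(d,p)//B3LYP-D3(BJ)/def2-SVP raises the barrier, counted from the separated molecules, by 5.0 kcal/mol, both in electronic energy in the gas phase.

Now the barriers themselves, side by side: on the geometries optimised at B3LYP-D3(BJ)/def2-SVP, the saddle point's and those of the minima on both sides, the barrier in electronic energy above the separated molecules in the gas phase comes to 9.6 kcal/mol at B3LYP-D3(BJ)/def2-SVP, 20.3 kcal/mol at B3LYP/def2-SVP, 10.1 kcal/mol at PBE0-D3(BJ)/def2-TZVP and 14.7 kcal/mol at ωB97X-D/6-311+G(d,p).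

The reaction energies get their own place, and I take the levels in the same sequence. The geometry's own level yields a reaction energy of -30.3 kcal/mol in electronic energy between the separate, relaxed molecules of the two sides at B3LYP-D3(BJ)/def2-SVP in the gas phase. With the dispersion term left off, the computed value is a reaction energy of -20.8 kcal/mol in electronic energy between the separate, relaxed molecules of the two sides at B3LYP/def2-SVP//B3LYP-D3(BJ)/def2-SVP in the gas phase. Next comes a reaction energy of -35.1 kcal/mol in electronic energy between the separate, relaxed molecules of the two sides at PBE0-D3(BJ)/def2-TZVP//B3LYP-D3(BJ)/def2-SVP in the gas phase. The list closes with a reaction energy of -34.6 kcal/mol in electronic energy between the separate, relaxed molecules of the two sides at ωB97X-D/6-311+G(d,p)//B3LYP-D3(BJ)/def2-SVP in the gas phase.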